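`C/[N+:4]([CH2-:8])=[CH:2]\C.CC[C:7]#[C:1]C`

Same in both reactions: the molecule `[CH2-:8]/[N+:4](C)=[CH:2]/C`, with its methylene end C8 on N4 and, across N4, C2 bearing a methyl group. It meets an alkyne whose C1 carries a methyl group. Labelled, the ethyl case runs `C/[N+:4]([CH2-:8])=[CH:2]\C.CC[C:7]#[C:1]C>>CC[C:7]1=[C:1](C)[C@H:2](C)[N:4](C)[CH2:8]1`. Two bonds form, C2-C1 and C8-C7, and the ring of the product has five atoms: C1, C2, N4, C8 and C7.

The one change is the group on C7. The ethyl member uses the alkyne `C[C:1]#[C:7]CC`; the hydroxymethyl member uses `C[C:1]#[C:7]CO` and ends in `C[C:1]1=[C:7](CO)[CH2:8][N:4](C)[C@@H:2]1C`. C7 gains a bond, which puts the varied group directly on a reacting atom. In the hydroxymethyl group, a methylene carbon stands between C7 and the oxygen. C1, the other alkyne carbon, keeps its methyl group in both.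

Open points for later me: does a swap on C7 move the barrier, and in which direction? Does it touch only the bond at C7, or the one at C1 too? Where does each reaction end up?

Convention for these notes: unless the sentence names something else, read every energy as electronic energy at ωB97M-V/def2-TZVP on geometries from B3LYP-D3(BJ)/def2-SVP in the gas phase and every barrier as measured from the separated molecules. On the barrier, from the hydroxymethyl member to the ethyl member the barrier in electronic energy above the separated molecules at ωB97M-V/def2-TZVP//B3LYP-D3(BJ)/def2-SVP in the gas phase goes up by 3.0 kcal/mol, from -1.8 kcal/mol to 1.2 kcal/mol.

Now the two transition states, and for those, by bond order is meant the Wiberg bond order in the IAO basis, at B3LYP-D3(BJ)/def2-SVP. The varied group stands on C7. The bond to ask about is C8-C7, then C2-C1 at the other alkyne carbon. Has one of them come further than the other in the ethyl member? At the transition state of the ethyl member, C8-C7 and C2-C1 are about equally far along. Same question for the hydroxymethyl member: C8-C7 and C2-C1 are about equally far along at the transition state of the hydroxymethyl member.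

And the position along the path? Here, the transition state is early in both members. Setting the two saddle points side by side, the two members are about the same in the mean share of their change in bond order that the two forming bonds have made, the share of its change in bond order that C2-C1 has made, the share of its change in bond order that C8-C7 has made and the synchronicity, all at the transition state.

Where does each reaction end? The ethyl member arrives at `CCC1=C(C)[C@H](C)N(C)C1`, and for the two ring products, the reaction energy in electronic energy between the separate, relaxed molecules of the two sides at ωB97M-V/def2-TZVP//B3LYP-D3(BJ)/def2-SVP in the gas phase for the ethyl member, -89.6 kcal/mol, is higher than that for the hydroxymethyl member, -91.6 kcal/mol.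

Back to the two barriers once more, for comparison with the figures above: the barrier in electronic energy above the separated molecules at B3LYP-D3(BJ)/def2-SVP in the gas phase for the hydroxymethyl member, -3.8 kcal/mol, is lower than that for the ethyl member, -1.0 kcal/mol.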